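Start at the reactant end of the path, where no bond has started to change and the two molecules are still as drawn: `CC(C)/[CH:8]=[S+:5]/[O-:2].CCO[C:4](C)=[CH2:9]>>CCO[C@:4]1(C)[O:2][S:5][C@@H:8](C(C)C)[CH2:9]1`. The step drawn here, read from left to right, is a 1,3-dipolar cycloaddition of a sulfine (a thiocarbonyl oxide) to an alkene.

The sulfine is `CC(C)/[CH:8]=[S+:5]/[O-:2]`. Its reacting unit is a row of three atoms, C8, S5 and O2, with a double bond from C8 to S5 and a single bond from S5 to O2. As drawn, S5 carries the formal positive charge and O2 the formal negative one. C8 carries one hydrogen and an isopropyl group, so the branched carbon of that group stands right next to the reacting carbon. S5 and O2 carry no other groups.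

The alkene is `[CH2:9]=[C:4](C)OCC`. Its double bond runs between C4 and C9. C9 is a methylene end with two hydrogens. C4 is the substituted end: it carries a methyl group and an ethoxy group, and the oxygen of the ethoxy group is bonded straight to C4. The two ends of this alkene differ, and the drawing pairs them in one way: C9 goes to C8, and C4 goes to O2.

Now to the other side of the arrow, the product `CCO[C@@:4]1(C)[CH2:9][C@H:8](C(C)C)[S:5][O:2]1`. Two bonds form: C8-C9 forms, and O2-C4 forms. C8-S5 drops to a single bond, and C9-C4 drops to a single bond. No bond breaks outright, and every atom of both molecules stays in the product. A single line joins S5 and O2 on both sides of the arrow, and the formal charges are gone in the product. The new ring runs from C4 through O2, S5, C8 and C9 back to C4, with the sulfur bonded to O2 and C8.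

Look at what each ring atom holds in the end. C4 holds the ethoxy group, the methyl group, O2 and C9. C8 holds its hydrogen, the isopropyl group, S5 and C9. C9 is now a ring methylene between C8 and C4. C4 and C8 are both stereocentres in the drawn product.

In the calculation, the reacting atoms form a ring of five atoms at the saddle point, and the shape is endo. Endo and exo go by the alkene's methyl group here, and not by its ether group.

Energies are electronic, at B3LYP-D3(BJ)/def2-SVP in the gas phase, counted from the complex of the two partners; how far a bond has come means the share made of its change in Wiberg bond order between the path's two ends.

12.8 kcal/mol is the barrier, -41.1 kcal/mol the reaction energy.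

The saddle point in numbers: C8-C9 2.15 Å (bond order 0.40) and O2-C4 2.62 Å (bond order 0.14).

The 299 steps of its class, computed alike, have a median of 37% for how far the two forming bonds have come at the saddle point, and eight of ten lie between 33% and 39%; here it is 27% on the mean: this step lies under the lower end of that span.

Halved at the median of their reaction energies, -30.6 kcal/mol, these steps show a median of 36% at the saddle points of the more downhill half and of 38% in the other half: in this class the bonds have come less far at the saddle points of the more downhill steps; this step is of the more downhill half.

Three classes, computed alike and ordered by their median reaction energies, each with that median and, behind it, the median of how far the bonds have come at its saddle points: a diimide reduction of an alkyne, 67 steps: -89.5 kcal/mol, 15%; this step's class, 299 steps: -30.6 kcal/mol, 37%; an electrocyclic ring opening of a cyclobutenone to a vinylketene, 632 steps: -1.5 kcal/mol, 59%.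

On a next step of this step's class allow for 4 points to either side of the class's median: eight of ten or more of its steps lie within that; less far the more downhill that next step is. Oxidised sulfur needs a larger basis than def2-SVP. With the geometries unchanged, a better level, ωB97M-V/def2-TZVP, gives this step a barrier of 19.0 kcal/mol and a reaction energy of -36.4 kcal/mol. At ωB97M-V/def2-TZVP the median reaction energy for this step's class would be about -27 kcal/mol in place of -30.6 kcal/mol.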